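`Cl[c:7]1o[cH:5][cH:4][cH:2]1.c1coc(C[CH:3]=[O:8])c1`

The ring of atoms in which the bonds change has six members, C7, C2, C4, C5, C3 and O8, and it appears in this step: `Cl[c:7]1o[cH:5][cH:4][cH:2]1.c1coc(C[CH:3]=[O:8])c1>>Cl[C@@:7]12O[C@@H:5]([CH:4]=[CH:2]1)[C@@H:3](Cc1ccco1)[O:8]2`. As drawn, from left to right, this step is a hetero-Diels-Alder reaction of a diene with a heterodienophile. In the ring of `Cl[c:7]1[cH:2][cH:4][cH:5]o1`, C7 carries the chlorine and C5 a hydrogen, and both stand next to the ring oxygen. C3 and O8 are the carbon and the oxygen of the aldehyde group of `[O:8]=[CH:3]Cc1ccco1`. Two bonds form: C5-C3 and C7-O8. C4-C2 rises to a double bond, while C5-C4, C2-C7 and C3-O8 each drop to a single bond. The product is `Cl[C@:7]12[CH:2]=[CH:4][C@H:5](O1)[C@@H:3](Cc1ccco1)[O:8]2`, with C7 now bound to the chlorine and to two oxygens. The transition state is endo.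

What does it cost to reach that saddle point? A sceptic wants the question sharpened: which kind of energy, counted from where, at which level, in which medium? Here the level is ωB97M-V/def2-TZVP//B3LYP-D3(BJ)/def2-SVP in the gas phase, energies are told in electronic energy and a barrier is measured from the separated molecules, save where something else is named. For this step the calculation arrives at a barrier that comes to 20.9 kcal/mol in electronic energy above the separated molecules at ωB97M-V/def2-TZVP//B3LYP-D3(BJ)/def2-SVP in the gas phase.

Is a bare electronic energy enough? What has to be known next is what the vibrations of the molecules and of the saddle point change. With that correction the saddle point carries a barrier that comes to 22.6 kcal/mol in electronic energy with zero-point energy above the separated molecules at ωB97M-V/def2-TZVP//B3LYP-D3(BJ)/def2-SVP in the gas phase. The enthalpy of activation is the heat content of the saddle point minus that of the separated molecules, at constant pressure and a chosen temperature. The figure for it is a barrier that comes to 21.8 kcal/mol in enthalpy above the separated molecules at ωB97M-V/def2-TZVP//B3LYP-D3(BJ)/def2-SVP in the gas phase. The free energy comes next, and the calculation places the saddle point at a barrier that comes to 36.4 kcal/mol in free energy (harmonic, 1 atm) above the separated molecules at ωB97M-V/def2-TZVP//B3LYP-D3(BJ)/def2-SVP in the gas phase. Does the treatment of the low modes matter? With that treatment the figure is a barrier that comes to 37.0 kcal/mol in free energy (low modes after Grimme, 1 atm) above the separated molecules at ωB97M-V/def2-TZVP//B3LYP-D3(BJ)/def2-SVP in the gas phase. And the standard state? The other standard state brings a barrier that comes to 34.5 kcal/mol in free energy (harmonic, 1 M) above the separated molecules at ωB97M-V/def2-TZVP//B3LYP-D3(BJ)/def2-SVP in the gas phase, and beside it stands a barrier that comes to 35.1 kcal/mol in free energy (low modes after Grimme, 1 M) above the separated molecules at ωB97M-V/def2-TZVP//B3LYP-D3(BJ)/def2-SVP in the gas phase.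

Does the electronic barrier depend on the method? To find out, hold the geometries still and recompute only the energies. Keeping the structures of the saddle point and of the minima on both sides as B3LYP-D3(BJ)/def2-SVP gave them, the barrier in electronic energy above the separated molecules in the gas phase is 19.5 kcal/mol at B3LYP-D3(BJ)/def2-SVP, 18.0 kcal/mol at B3LYP-D3(BJ)/6-31G(d), 20.6 kcal/mol at M06-2X/6-311+G(d,p) and 20.9 kcal/mol at ωB97M-V/def2-TZVP. Each result can then be held against the level that made the geometries. With B3LYP-D3(BJ)/def2-SVP as the reference, B3LYP-D3(BJ)/6-31G(d)//B3LYP-D3(BJ)/def2-SVP gives a barrier, counted from the separated molecules, that is 1.5 kcal/mol lower, in electronic energy in the gas phase. With B3LYP-D3(BJ)/def2-SVP as the reference, M06-2X/6-311+G(d,p)//B3LYP-D3(BJ)/def2-SVP gives a barrier, counted from the separated molecules, that is 1.1 kcal/mol higher, in electronic energy in the gas phase.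

One question is left: what does a continuum medium do to the barrier? The barrier, counted from the separated molecules, moves by 0.7 kcal/mol on the way from the gas phase into a conductor-like polarizable continuum model of acetonitrile, at B3LYP-D3(BJ)/def2-SVP, in electronic energy: the two values count as about the same; the barrier, counted from the separated molecules, moves by 0.6 kcal/mol on the way from the gas phase into the SMD (solvation model based on density) continuum model of acetonitrile, at B3LYP-D3(BJ)/def2-SVP, in electronic energy: the two values count as about the same. For the other solvent, the barrier, counted from the separated molecules, moves by 0.4 kcal/mol on the way from the gas phase into a conductor-like polarizable continuum model of toluene, at B3LYP-D3(BJ)/def2-SVP, in electronic energy: the two values count as about the same; the barrier, counted from the separated molecules, moves by 0.4 kcal/mol on the way from the gas phase into the SMD (solvation model based on density) continuum model of toluene, at B3LYP-D3(BJ)/def2-SVP, in electronic energy: the two values count as about the same.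

And where does the step lead? The path closes with a 7.8 kcal/mol reaction energy in electronic energy between the minima at the two ends of the path at B3LYP-D3(BJ)/def2-SVP in the gas phase. The step ends with a 1.6 kcal/mol reaction energy in electronic energy between the minima at the two ends of the path at ωB97M-V/def2-TZVP//B3LYP-D3(BJ)/def2-SVP in the gas phase.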